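In `C[C@@H:5]1[C:1](=O)[CH:4]=[C:6]1c1ccccc1>>C/[CH:5]=[C:6](\c1ccccc1)[CH:4]=[C:1]=O` the one bond that has to break is C1-C5, and what has to be made are double bonds between atoms already joined. What exactly does the drawing commit us to? The reactant is a four-membered ring. C1 carries the oxygen, C5 the methyl group and C6 the phenyl group, while C4 stands between C1 and C6 and bears a hydrogen. C4-C6 drops to a single bond. C6-C5 rises to a double bond. C1-C4 rises to a double bond. The ring is gone at the end of this, and C1 is left with two double bonds, one to C4 and one to its oxygen.

The fork lies elsewhere. The same bonds change on both paths, and the two are told apart by name and by the alkene they leave between C5 and C6: the Z-alkene path ends at `C/C=C(/C=C=O)c1ccccc1`, the E-alkene path at `C/C=C(\C=C=O)c1ccccc1`.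

A careful reader asks what has to be known before saying anything about them. How high is the barrier on each path? Where along the path does each transition state stand? Do the two products differ in energy? And do the atoms of the breaking bond carry different charges at the transition state? A drawing answers none of these, and each needs its number.

The place of the transition state comes up ahead of any energy, and it needs a measure of how far bonds have moved. By bond order is meant the Wiberg bond order in the IAO basis, by charge the IAO charge, at B3LYP-D3(BJ)/def2-SVP. Where, then, does the saddle point stand between ring and open chain? The transition state is central in both paths.

That leaves the height open, and a height needs a stated convention. Barriers are counted from the reactant at its lowest located minimum; unless something else is named they are given in electronic energy, in the gas phase, at ωB97M-V/def2-TZVP//B3LYP-D3(BJ)/def2-SVP. How high is each barrier, and how far apart do the two lie? From the Z-alkene path to the E-alkene path the barrier in electronic energy above the reactant at its lowest located minimum at ωB97M-V/def2-TZVP//B3LYP-D3(BJ)/def2-SVP in the gas phase goes up by 3.4 kcal/mol, from 28.0 kcal/mol to 31.4 kcal/mol. With both barriers on the table, the Z-alkene path is favoured over the E-alkene path, of the paths computed.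

The remaining questions set the two paths side by side. Do the two products stand apart in energy? The reaction energy in electronic energy between the reactant and the product, each at its lowest located minimum at ωB97M-V/def2-TZVP//B3LYP-D3(BJ)/def2-SVP in the gas phase on the Z-alkene path, 2.1 kcal/mol, and that on the E-alkene path, 1.8 kcal/mol, are about the same. And the two ends of the breaking bond, C1 and C5, at the saddle point? The two paths are about the same in the charge on C1 and the charge on C5, all at the transition state. One check is left: the barriers from the method used for the geometries. The barrier in electronic energy above the reactant at its lowest located minimum at B3LYP-D3(BJ)/def2-SVP in the gas phase on the Z-alkene path, 25.2 kcal/mol, is lower than that on the E-alkene path, 28.5 kcal/mol.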